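The drawing to read is `[CH:2]#[N+:8][CH2-:4].COC(=O)c1ccc([C:9]#[C:1]C)cc1>>COC(=O)c1ccc([C:9]2=[C:1](C)[CH:2]=[N:8][CH2:4]2)cc1`.

On the left, the three-atom molecule has C2 with one hydrogen and a triple bond to N8. N8 bears the formal positive charge, and C4 is a methylene end with the formal negative charge. In the alkyne, C9 carries a benzene ring with the ester group at the para position, and C1 carries a methyl group.

Across the arrow, C2-C1 and C4-C9 are new bonds. The ring of the product has five members.

The step drawn here, read from left to right, is a 1,3-dipolar cycloaddition of a nitrile ylide to an alkyne.

How high is the barrier of this step? And which number deserves that name, once the kind of energy and the starting point of the count are open to choice?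

The convention comes first: the level is ωB97M-V/def2-TZVP//B3LYP-D3(BJ)/def2-SVP in the gas phase and the energies are given in electronic energy, unless something else is named; a barrier is counted from the separated molecules. On that footing the calculation gives a 9.9 kcal/mol barrier in electronic energy above the separated molecules at ωB97M-V/def2-TZVP//B3LYP-D3(BJ)/def2-SVP in the gas phase.

What does the vibrational zero point make of this number? The same saddle point stands at an 11.0 kcal/mol barrier in electronic energy with zero-point energy above the separated molecules at ωB97M-V/def2-TZVP//B3LYP-D3(BJ)/def2-SVP in the gas phase.

And the enthalpy? Here the step shows a 10.5 kcal/mol barrier in enthalpy above the separated molecules at ωB97M-V/def2-TZVP//B3LYP-D3(BJ)/def2-SVP in the gas phase. Set beside the bare energy, going from electronic energy to enthalpy at B3LYP-D3(BJ)/def2-SVP in the gas phase moves the barrier, counted from the separated molecules, by 0.6 kcal/mol, which counts as about the same.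

Next comes the free energy. The free energy of activation is the difference in Gibbs free energy between the transition state and the starting point, the quantity that enters the rate constant of transition state theory. For this step the computed value is a 23.1 kcal/mol barrier in free energy (harmonic, 1 atm) above the separated molecules at ωB97M-V/def2-TZVP//B3LYP-D3(BJ)/def2-SVP in the gas phase. Measured from the bare energy, going from electronic energy to free energy (harmonic, 1 atm) at B3LYP-D3(BJ)/def2-SVP in the gas phase raises the barrier, counted from the separated molecules, by 13.2 kcal/mol.

What happens with the treatment of the low modes? That treatment leads to a 23.3 kcal/mol barrier in free energy (low modes after Grimme, 1 atm) above the separated molecules at ωB97M-V/def2-TZVP//B3LYP-D3(BJ)/def2-SVP in the gas phase.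

What of the standard state? With the harmonic treatment, the other standard state leads to a 21.2 kcal/mol barrier in free energy (harmonic, 1 M) above the separated molecules at ωB97M-V/def2-TZVP//B3LYP-D3(BJ)/def2-SVP in the gas phase. With the low modes after Grimme, the entry is a 21.4 kcal/mol barrier in free energy (low modes after Grimme, 1 M) above the separated molecules at ωB97M-V/def2-TZVP//B3LYP-D3(BJ)/def2-SVP in the gas phase.

From where is the count taken? Up to here it has started at the separated molecules, yet the two partners also form a complex at the reactant end of the path. From that minimum the step has a 13.5 kcal/mol barrier in electronic energy above the complex of the two partners at ωB97M-V/def2-TZVP//B3LYP-D3(BJ)/def2-SVP in the gas phase. The free energy from the same minimum comes to a 17.0 kcal/mol barrier in free energy (harmonic, 1 atm) above the complex of the two partners at ωB97M-V/def2-TZVP//B3LYP-D3(BJ)/def2-SVP in the gas phase. As for the gap between the two zeros, counted from the complex of the two partners the barrier in electronic energy at B3LYP-D3(BJ)/def2-SVP in the gas phase is 4.9 kcal/mol higher than counted from the separated molecules. The depth of the complex is no sharp number here: in a double-zeta basis close partners borrow each other's basis functions, and that lowers both the complex and the transition state by a few kcal/mol against the separated molecules.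

Where does the step lead? The path has a reaction energy of -89.4 kcal/mol in electronic energy between the minima at the two ends of the path at ωB97M-V/def2-TZVP//B3LYP-D3(BJ)/def2-SVP in the gas phase. The geometry method has a reaction energy of -84.7 kcal/mol in electronic energy between the minima at the two ends of the path at B3LYP-D3(BJ)/def2-SVP in the gas phase.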